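What bonds change when the sulfenic acid `C[S:4][OH:9]` adds to the alkyne `[CH:2]#[C:7]C(C)(C)c1cccc(Cl)c1`, where along the path does the transition state lie, and how high is the barrier?

The answer starts with the structures. The alkyne is terminal: C2 is the end carbon of the triple bond and carries one hydrogen. C7, its neighbour in that triple bond, is joined to a quaternary carbon that bears two methyl groups and a phenyl ring with chlorine in the meta position. In the acid, S4 carries a methyl group and O9, and O9 carries H9, the one hydrogen that moves. The step as drawn is `CC(C)(c1cccc(Cl)c1)[C:7]#[CH:2].C[S:4][OH:9]>>CC(C)(c1cccc(Cl)c1)/[CH:7]=[CH:2]/[S@:4](C)=[O:9]`. The step drawn here, read from left to right, is a syn addition of a sulfenic acid to an alkyne over five centres, giving the vinyl sulfoxide.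

Two bonds form, C7-H9 and C2-S4, and one breaks, O9-H9. The five centres are C7, C2, S4, O9 and H9. On the product side, S4 carries the methyl group, O9 and C2, and C2 and C7 each carry one hydrogen; C7 still carries the quaternary carbon. C7-C2 is drawn double in `C[S@](=O)/C=C/C(C)(C)c1cccc(Cl)c1`, and so is S4-O9, which was single in the acid.

In the calculation, bond orders are Wiberg bond orders in the IAO basis and charges are IAO charges. For the path, what follows is electronic energy at B3LYP-D3(BJ)/def2-SVP in the gas phase, with each barrier counted from the complex of the two partners, wherever nothing else is named.

The atoms to look at are H9 and S4. For H9 the bonds are O9-H9 and C7-H9; for S4 the bond is C2-S4. 26% into the stretch of the path in which the bonds change, the electronic energy at B3LYP-D3(BJ)/def2-SVP in the gas phase stands at 15.1 kcal/mol above the complex of the two partners; C7-H9 is 1.76 Å long (bond order 0.12), C2-S4 is 2.55 Å long (0.19), O9-H9 is 1.01 Å long (0.74).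

Where does the transition state lie? The transition state is reached at 45% of the stretch of the path in which the bonds change, and judged by how far the bond changes have come, the transition state is early.

How high is the barrier at that saddle point? The calculation gives a barrier that comes to 19.0 kcal/mol above the complex of the two partners, in electronic energy at B3LYP-D3(BJ)/def2-SVP in the gas phase. The same saddle point carries a barrier that comes to 21.6 kcal/mol above the complex of the two partners, in electronic energy at ωB97M-V/def2-TZVP//B3LYP-D3(BJ)/def2-SVP in the gas phase.

Do O9-H9 and C7-H9 change one after the other, or as a pair? Along the path O9-H9 and C7-H9 change together. At the transition state, O9-H9 and C7-H9 are about equally far along. O9-H9 is half changed at 47% of the stretch of the path in which the bonds change, and C7-H9 is half changed at 47% of that stretch.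

Where does C2-S4 stand on that scale? C2-S4 is half changed at 46% of that stretch. The path has a single stage.

Turn again to the former H9 on C7, to O9-H9 and to C2-S4. 77% into the stretch of the path in which the bonds change, the electronic energy at B3LYP-D3(BJ)/def2-SVP in the gas phase stands at 0.6 kcal/mol below the complex of the two partners; C7-H9 is 1.11 Å long (bond order 0.82), C2-S4 is 2.02 Å long (0.75), O9-H9 is 1.74 Å long (0.09). The path goes on beyond the point at 77% of that stretch: the energy there is still 15.4 kcal/mol above the minimum at the product end of the path. The step has a reaction energy of -16.0 kcal/mol between the minima at the two ends of the path, in electronic energy at B3LYP-D3(BJ)/def2-SVP in the gas phase. The def2-SVP basis is too small for the bonds of oxidised sulfur. With the geometries unchanged, a better level, ωB97M-V/def2-TZVP, gives this step a reaction energy of -24.3 kcal/mol.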